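`CCn1c[c:4]([C@H:2](c2c(cc(Cl)cc2)Cl)n2cncc2)[c:8](-[c:1]2[c:5]([Cl:6])cc(c[cH:9]2)Cl)[cH:3]1`

The molecule is built from a pyrrole ring and a benzene ring, joined directly by the single bond C1-C8, with a further benzene ring and an imidazole ring held on a side carbon: `CCn1c[c:4]([C@H:2](c2c(cc(Cl)cc2)Cl)n2cncc2)[c:8](-[c:1]2[c:5]([Cl:6])cc(c[cH:9]2)Cl)[cH:3]1` The pyrrole nitrogen carries an ethyl group, and C8, a pyrrole carbon, holds the benzene ring that begins at C1. That ring bears two chlorine atoms. The side carbon, which carries the hydrogen H2, holds a second dichlorophenyl ring and the imidazole ring, the latter attached through one of its nitrogens.

OrbMol v2 (a neural network potential) yielded the coordinates and energies. The motion to be followed is the rotation of the C1 ring about the bond C1-C8, while the pyrrole and its substituents serve as the fixed frame. No bond forms or breaks: this is a biaryl-type turn through the plane. The groups flanking that bond decide what meets what, and they are read from the atoms on either side of it. Next to the axis, C9 bears a hydrogen, C5 bears a chlorine, C3 bears a hydrogen and C4 bears a branched alkyl carbon. Going through the plane brings C5 past C3 and C9 past C4.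

The drawing leaves several questions open. How far do the two rings come into one plane at the saddle point? Does the bond C1-C8 stretch during the passage? Which atoms meet on each edge, and at what distance? What does the passage cost, and where does it end?

The geometry comes first. The angle between the two ring planes goes from about 60° in the form it leaves to 2° at the saddle point and to about 60° in the form it reaches. At the transition state the dihedral angle C5-C1-C8-C4 comes to -178°. C1-C8 is 1.48 Å at all three points. The angle C9-C1-C8 is 120° in the form it leaves, 120° in the transition state and 121° in the form it reaches. On the edge where C5 faces C3, the closest contact at the transition state is Cl6···H3 at 2.41 Å. On the edge where C9 faces C4, the closest contact at the transition state is H9···H2 at 1.93 Å.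

The energies come next, and their origin needs stating before they are read. The potential imitates ωB97M-V/def2-TZVPD. All values below come from this single path. Values are gas-phase electronic energy, counted from the first minimum, except where stated. The passage requires a climb of 6.8 kcal/mol in electronic energy to the saddle point, and the same step carries a barrier of 8.3 kcal/mol in free energy at 298 K, low modes after Grimme. The path was followed from a single starting conformer. The step ends 1.9 kcal/mol above its start in electronic energy, and in free energy at 298 K, end minus start is 1.5 kcal/mol. From its end point, the ring faces a return barrier of 4.9 kcal/mol in electronic energy. The answer covers one edge passage of the ring. The passage with C5 facing C4 was not computed.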